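The bonds to be made in `C[C:9]#[N+:8][O-:6].C[C@@H](Br)[CH:3]=[O:5]>>C[C@@H](Br)[C@H:3]1[O:6][N:8]=[C:9](C)[O:5]1` are C9-O5 and O6-C3. As drawn, from left to right, this step is a 1,3-dipolar cycloaddition of a nitrile oxide to a carbonyl group. No bond breaks as drawn: C9-N8 drops to a double bond, and O5-C3 drops to a single bond. In the nitrile oxide `C[C:9]#[N+:8][O-:6]`, C9 carries a methyl group and a triple bond to N8; N8 bears a formal positive charge and O6, its neighbour, a formal negative charge. In the aldehyde `C[C@@H](Br)[CH:3]=[O:5]`, C3 carries one hydrogen and a double bond to O5, and its third neighbour is a stereocentre bearing bromine, a methyl group and a hydrogen. The product `C[C:9]1=[N:8][O:6][C@H:3]([C@@H](C)Br)[O:5]1` holds a ring of five atoms in the order C3, O6, N8, C9, O5, in which both formal charges are gone and C3 is a stereocentre bonded to two oxygens. A barrier is counted from the separated molecules; the barriers told here are electronic energies, all at B3LYP-D3(BJ)/def2-SVP; the geometries are those optimised in the gas phase, and a solvent model enters by single-point energies on them. This step's barrier stands at 8.8 kcal/mol in the gas phase and at 10.0 kcal/mol in a conductor-like polarizable continuum model of toluene: a change of +1.2 kcal/mol. In the class as counted, 72 steps, a median shift of +1.5 kcal/mol is found, and a span of +1.2 kcal/mol to +1.9 kcal/mol for eight of ten; this step is one of the counted; it lies at the lower edge of that span. When a further step of the class is taken up, its barrier in the gas phase plus 1.5 kcal/mol stands for the one in the conductor-like model of toluene, plus or minus 0.4 kcal/mol, the span's greatest distance from the median; that margin is on the change of medium alone. For the step at hand, 8.8 kcal/mol plus 1.5 kcal/mol gives 10.3 kcal/mol; the barrier computed in the conductor-like model of toluene is 10.0 kcal/mol; the two lie 0.3 kcal/mol apart, inside the margin; the barrier in the gas phase, left as it is, lies 1.2 kcal/mol from the value computed in the conductor-like model of toluene.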